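`Oc1ccc([C:4]([CH2:6][CH2:2][CH:9]=[CH2:3])=[CH2:5])cc1`

Student: How high is the barrier for this shift of the butenyl chain, and how does the number depend on the level at which it is evaluated?

Tutor: Start with the ring of atoms in which the bonds change. At the saddle point the reacting atoms C5, C4, C6, C2, C9 and C3 form a ring of six atoms, and its shape is a boat. Now read the reactant `Oc1ccc([C:4]([CH2:6][CH2:2][CH:9]=[CH2:3])=[CH2:5])cc1`. C4 carries the hydroxyphenyl group, a terminal methylene C5 and the chain that begins at C6. At the other end of that chain stands the vinyl group of C9 and C3. The two methylene ends C3 and C5 meet, and C3-C5 forms. In the middle of the chain, C2-C6 breaks. C9-C2 rises to a double bond, and C6-C4 rises to a double bond. C3-C9 drops to a single bond, and C4-C5 drops to a single bond. The outcome is `Oc1ccc([C:4](=[CH2:6])[CH2:5][CH2:3][CH:9]=[CH2:2])cc1`, which without its labels is the same molecule as the reactant.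

The saddle point and the minima on both sides were optimised at B3LYP-D3(BJ)/def2-SVP, and every other level is a single point on those geometries. How high is the climb to the boat? What does each of the other levels do to that number? A convention comes before any energy: the level is B3LYP-D3(BJ)/def2-SVP in the gas phase and the energies are given in electronic energy, unless something else is named; a barrier is counted from the reactant at its lowest located minimum.

Take the shifts to begin with. With the dispersion term left off, set against B3LYP-D3(BJ)/def2-SVP, B3LYP/def2-SVP//B3LYP-D3(BJ)/def2-SVP raises the barrier, counted from the reactant at its lowest located minimum, by 2.7 kcal/mol, both in electronic energy in the gas phase. For the remaining level, set against B3LYP-D3(BJ)/def2-SVP, M06-2X/6-31G(d)//B3LYP-D3(BJ)/def2-SVP raises the barrier, counted from the reactant at its lowest located minimum, by 4.3 kcal/mol, both in electronic energy in the gas phase.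

Now the barriers themselves, level by level: the barrier in electronic energy above the reactant at its lowest located minimum in the gas phase, always with the saddle point and the minima on both sides as optimised at B3LYP-D3(BJ)/def2-SVP, comes to 38.3 kcal/mol at B3LYP-D3(BJ)/def2-SVP, 41.0 kcal/mol at B3LYP/def2-SVP and 42.5 kcal/mol at M06-2X/6-31G(d).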